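`CC[N+:4](=[CH2:9])[O-:1].N#C/[CH:8]=[CH:3]\C#N>>CC[N:4]1[CH2:9][C@H:8](C#N)[C@H:3](C#N)[O:1]1`

`C1CC1[N+:4](=[CH2:9])[O-:1].N#C/[CH:8]=[CH:3]\C#N>>N#C[C@H:8]1[CH2:9][N:4](C2CC2)[O:1][C@H:3]1C#N`

One class holds both reactions shown: taken from left to right as drawn, either one is a 1,3-dipolar cycloaddition of a nitrone to an alkene.

One substituent separates the two reactions: N4 bears an ethyl group in the ethyl member and a cyclopropyl group in the cyclopropyl member. The left-hand side of each reaction holds two separate molecules. One is the nitrone, in which N4 carries a formal positive charge and is doubly bonded to the methylene carbon C9, and O1, singly bonded to N4, carries a formal negative charge. The other is the alkene, with a double bond between C8 and C3 and one cyano group on each of these carbons. The right-hand side holds one molecule, built on a five-membered ring of O1, N4, C9, C8 and C3, and its N4 and O1 have no formal charge. Two bonds are new in both members: C9-C8 forms, and O1-C3 forms. No pair of labelled atoms loses its connection: C9-N4 drops to a single bond, and C8-C3 drops to a single bond. The changed group stands on N4 on each side. N4 is one end of C9-N4, so the group sits on an atom whose bond changes, and that atom is next to C9 and O1, where the new bonds form.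

Reactants and products keep their gas-phase structures, and the solvent model is applied to these in a single-point calculation; two reaction energies within 1.0 kcal/mol of each other are too close to call; otherwise the more negative one is named as the lower; neither the kind of energy nor the level changes: each number is an electronic reaction energy at B3LYP-D3(BJ)/def2-SVP; right-hand side less left-hand side, taken between the separate, relaxed molecules of the two sides: that is either member's reaction energy.

In the gas phase the ethyl member shows a reaction energy of -24.4 kcal/mol, the cyclopropyl member one of -25.1 kcal/mol: a difference of 0.7 kcal/mol, too close to call.

The reaction energies in a conductor-like polarizable continuum model of acetonitrile are -20.7 kcal/mol (the ethyl member) and -22.8 kcal/mol (the cyclopropyl member): a difference of 2.1 kcal/mol, and the cyclopropyl member lies lower.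

The cyclopropyl member's reaction energy less the ethyl member's equals the energy of an exchange on paper, in which the cyclopropyl member's reaction runs forwards and the ethyl member's backwards.

The step from the gas phase to the conductor-like model of acetonitrile changes the reaction energy of the ethyl member by +3.7 kcal/mol and that of the cyclopropyl member by +2.3 kcal/mol; with its sign, the difference is -0.7 kcal/mol before and -2.1 kcal/mol after the change, 1.4 kcal/mol apart.

Within the class (286 counted pairs from 353 reactions), a reaction energy shifts by 3.9 kcal/mol in the median, a difference by 0.7 kcal/mol (sizes only); eight in ten differences change by 1.4 kcal/mol at most; of 195 pairs with a lower member in the gas phase, that member is still the lower in the conductor-like model of acetonitrile in 161, the other one in none, and the call is too close in 34; the pairs counted for the class include this pair.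

For one more pair from the class, take the difference as it stands in the gas phase and use that value in the conductor-like model of acetonitrile: eight pairs out of ten stay within 1.4 kcal/mol; the ranking is kept in 161 of 195 ranked pairs; one reaction energy alone shifts by 3.9 kcal/mol in the median, at least double the 0.7 kcal/mol of a difference; the 1.4 kcal/mol reflects how the differences scatter, not how accurate the continuum model is.

This pair: a change of 1.4 kcal/mol in the difference, within the 1.4 kcal/mol that covers eight pairs in ten; the call is too close in the gas phase; in the conductor-like model of acetonitrile the lower reaction energy belongs to the cyclopropyl member.

How often such an estimate holds was counted on some computed cases of the class; for further cases it may hold less often.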